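`CC(=O)N(C)c1cc[c:8]([N+:3]#[C-:6])cc1`

C8-C6 forms and C8-N3 breaks in this reaction: `CC(=O)N(C)c1cc[c:8]([N+:3]#[C-:6])cc1>>CC(=O)N(C)c1cc[c:8]([C:6]#[N:3])cc1`. The step drawn here, read from left to right, is a rearrangement of an isocyanide to a nitrile. The starting material is the isocyanide `[C-]#[N+]c1ccc(N(C)C(C)=O)cc1`, and the product is the nitrile `CC(=O)N(C)c1ccc(C#N)cc1`. One molecule goes in and one comes out, and every atom of the starting material is still there in the product.

Take the left side atom by atom. C8 is a carbon of a benzene ring, and in the starting material it carries N3. N3 is bonded to C8 and to C6, and it is drawn with a formal plus charge. C6 is the end atom of the group: its one partner is N3, and it is drawn with a formal minus charge.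

Now the right side. C8 carries C6 in place of N3. C6 stands between C8 and N3, N3 is the end atom, and neither of them is drawn with a formal charge. The group has a triple bond as drawn on both sides of the arrow, and it keeps its two atoms. What differs is which of them is attached to the ring. So the bookkeeping comes to one new bond and one lost bond: C8-C6 forms and C8-N3 breaks.

Next, what stands around the reacting atoms. C8 has two ring neighbours, each a ring carbon bearing a hydrogen, and neither neighbour carries a substituent. The benzene ring has six carbons, and four of them bear hydrogen. The one other substituent on the ring stands para to C8. It is an amide group attached through its nitrogen, and that nitrogen also bears a methyl group and an acetyl group. This amide group is drawn the same on both sides of the arrow. C6 and N3 carry no groups of their own.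

How far a bond has come means the share that it has made of its change in Wiberg bond order between the path's two ends; energies are electronic, at B3LYP-D3(BJ)/def2-SVP, in the gas phase, counted from the minimum at the reactant end of the path. The step has a barrier of 41.8 kcal/mol and a reaction energy of -19.5 kcal/mol. At the saddle point C8-C6 measures 1.63 Å (bond order 0.71) and C8-N3 measures 1.79 Å (bond order 0.44). 62%: so far, on the mean, the two forming and breaking bonds have come at the saddle point; over 195 steps of the class, computed alike, the median is 61%, and the middle eight tenths run from 53% to 62%: this step lies at the upper edge of that span, within a point of its end. Its class beside two others computed alike, in the order of their median reaction energies; each gives that median and the median of how far the bonds have come at the saddle points: 405 steps of the kind a 1,3-dipolar cycloaddition of a sulfine (a thiocarbonyl oxide) to an alkyne: -57.5 kcal/mol, 30%; this step's own class, 195 steps: -19.3 kcal/mol, 61%; 409 steps of the kind a retro-hetero-Diels-Alder loss of carbon dioxide from a 3,6-dihydro-2-pyranone to a diene: -0.4 kcal/mol, 53%. A next step of this step's class has 8 points to allow for around the class's median: eight of ten or more of its steps keep within that. At the more reliable ωB97M-V/def2-TZVP the median reaction energy for the 1,3-dipolar cycloaddition of a sulfine to an alkyne would be about -50 kcal/mol in place of -57.5 kcal/mol.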